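I start with the drawing. `COc1ccc(C2=N[N:3]([CH:7]3[CH2:1][CH2:4][N:2](S(=O)(=O)c4ccccc4C)[CH2:5][CH2:6]3)C(=O)C(C)(C)C2)cc1OC` I begin at the far end, at the benzene ring with its methoxy groups. That ring hangs on the carbon of a carbon-nitrogen double bond inside another ring. I walk round that ring: the imine nitrogen, then N3, then a carbonyl carbon, then a carbon bearing methyl groups, then a methylene group back to the start. N3 is bonded to C7. C7 belongs to a piperidine ring, and I trace it: C7-C1, C1-C4, C4-N2, N2-C5, C5-C6, C6-C7. N2 carries a sulfonyl group. That sulfonyl group leads on to a benzene ring with a methyl group beside the point of attachment.

The motion is a piperidine ring passing out of its chair.

I follow the chain C6-C5-N2-C4-C1-C7, and with the C6-C7 bond it makes up the whole ring.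

The structures and energies are those of OrbMol v2, a neural network potential.

The drawing leaves me questions. Which way does N3 stand on C7 at the start? Where does the ring go from its chair? Does N2 keep its pyramid on the way? How deep does the ring pucker? Does the group on N3 stay still? How far above the start do the saddle point and the end lie?

I take the shape first. N3 on C7 is axial in the starting chair. The path starts from this chair, which need not be the lower one. A chair lies at the start and a twist-boat at the end. The total of the bond angles around N2 goes from about 345° in the chair to 358° at the saddle and to about 360° in the twist-boat. The ring's puckering amplitude moves from 0.54 Å through 0.58 Å in the transition structure to 0.73 Å. The group joined through N3-C7 turns as well.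

The step stops before the other chair, which was not computed.

I turn to the energies now.

The potential was trained to match ωB97M-V in def2-TZVPD.

I keep to a single reading of the figures.

Numbers mean gas-phase electronic energy, counted from the first minimum, save where noted.

The path crosses a saddle point 6.3 kcal/mol above the start in electronic energy and meets a free energy barrier of 7.0 kcal/mol at 298 K (low modes treated after Grimme).

One starting conformer stands behind the barrier.

I also note 1.3 kcal/mol in electronic energy for the reverse step. The end lies 5.0 kcal/mol above the start in electronic energy. In free energy at 298 K the end lies at 5.2 kcal/mol against the start.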